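Notes to self on the ring opening of `Cc1cc(N)on1` to `CN=C=CC(N)=O`. What the forecaster could see: the two drawn structures, the list of bonds that change, the method and the medium, and the questions asked. What it could not see: any energy, any length, any bond order of the saddle point. Everything in the next paragraphs but one is reasoning from drawings alone.

The drawings first, with labels: `N[c:8]1[o:2][n:3][c:5]([CH3:9])[cH:6]1>>N[C:8](=[O:2])[CH:6]=[C:5]=[N:3][CH3:9]`. The reactant is a five-membered ring of O2, N3, C5, C6 and C8. The methyl carbon C9 hangs on C5, an amino group on C8, and C6 carries a hydrogen. In the product the ring is gone. N3-O2 breaks. C9-C5 breaks and C9-N3 forms, so the methyl group moves from the carbon to the neighbouring nitrogen. O2 ends up as the oxygen of an amide on C8, and C6, C5 and N3 end up as a chain with two double bonds in a row, with the methyl group on N3.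

Now the forecast. The forecaster reasoned that the ring would give up its special stabilisation in this step. It reasoned that N3-O2 would have to be stretched past breaking before the electrons could rearrange into the carbonyl group and the chain of double bonds. The forecaster judged a methyl group to be a poor migrating group, since a saturated carbon would have no lone pair and no pi system to help it bridge. The amino group was thought to help the growing carbonyl group, and the forecaster thought that it would do nothing for the end where the methyl group arrives. From these two costs it expected a very high barrier. The forecaster pictured the methyl group about midway between C5 and N3 at the saddle point. The forecaster assumed that the product would lie above the reactant, and it inferred that the saddle point would look like the product. It reasoned that the heavy atoms would have done their reorganising by that point, so it expected a late transition state.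

On to the calculation, geometry before energy. The optimised saddle point has a single imaginary frequency of 230i cm-1. For the migrating methyl group I start at the bond that is made, and the structure shows a C9-N3 distance of 1.92 Å at the transition state, against a C9-N3 distance of 1.45 Å at the product end of the path. The blind forecast of 1.95 Å for C9-N3 at the transition state was 0.03 Å too long, which counts as a hit. The bond that the methyl group leaves goes from a C9-C5 distance of 1.50 Å at the reactant end of the path to a C9-C5 distance of 1.63 Å at the transition state. Then the ring bond: the starting point is an N3-O2 distance of 1.41 Å at the reactant end of the path, and the saddle point has an N3-O2 distance of 2.89 Å at the transition state. For this length, the forecast of 2.05 Å for N3-O2 was 0.84 Å too short.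

Which motion carries the system over the top? In the mode, N3-O2 makes up 65% of the stretching of the three forming and breaking bonds in the imaginary mode, while C9-N3 makes up 28% of the stretching of the three forming and breaking bonds in the imaginary mode.

Next question: how far has each bond come? A convention to fix: by bond order is meant the Wiberg bond order in the IAO basis, by charge the IAO charge, at B3LYP-D3(BJ)/def2-SVP. For the ring bond, N3-O2 has made 95% of its change in bond order at the transition state. For the two bonds of the methyl group, C9-N3 has made 37% of its change in bond order, and C9-C5 has made 34% of its change in bond order. Side by side, the bond order of C9-C5 at the transition state, 0.69, is larger than that of N3-O2, 0.07. The oxygen is worth a look as well: the charges are -0.20 e on O2 at the reactant end of the path and -0.52 e on O2 at the transition state, and its bond to the amide carbon shows an O2-C8 bond order of 1.63. Over the three bonds, on average the three forming and breaking bonds stand at 55% of their change in bond order. Concerning the place of the saddle point on the path, the blind forecast that the transition state would be late does not hold: the saddle point is central.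

Energies come at the end. Convention for these notes: the level is ωB97M-V/def2-TZVP//B3LYP-D3(BJ)/def2-SVP in the gas phase and the energies are given in electronic energy, unless something else is named; a barrier is counted from the minimum at the reactant end of the path. Across the whole step the calculation finds a -6.3 kcal/mol reaction energy in electronic energy between the minima at the two ends of the path at ωB97M-V/def2-TZVP//B3LYP-D3(BJ)/def2-SVP in the gas phase. At this level, the forecaster's assumption that the product would lie above the reactant does not hold. For the climb I checked the other two methods too, and they yield a barrier in electronic energy above the minimum at the reactant end of the path at B3LYP-D3(BJ)/def2-SVP in the gas phase that comes to 50.7 kcal/mol and a barrier in electronic energy above the minimum at the reactant end of the path at M06-2X/def2-TZVP//B3LYP-D3(BJ)/def2-SVP in the gas phase that comes to 48.7 kcal/mol. The reference method has a barrier in electronic energy above the minimum at the reactant end of the path at ωB97M-V/def2-TZVP//B3LYP-D3(BJ)/def2-SVP in the gas phase that comes to 49.0 kcal/mol. As to that height, the blind forecast of 68.0 kcal/mol for the barrier in electronic energy above the minimum at the reactant end of the path at ωB97M-V/def2-TZVP//B3LYP-D3(BJ)/def2-SVP in the gas phase was 19.0 kcal/mol too high.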